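Start with the bonds, class. In `CC(C)=[CH:8][C:7](=[O:3])[NH:6]O` the carbonyl carbon C7 sits between the alkene carbon C8 and the nitrogen N6. The products are `[O+:3]#[C-:7]` and `CC(C)=[CH:8][NH:6]O`. Read one side against the other: C7-C8 breaks, N6-C7 breaks, and N6-C8 forms. What is left of the carbonyl group leaves as carbon monoxide, with O3 still attached to C7. Which atoms have to come close for this? N6, C7 and C8, and at the saddle point these three make up a ring of reacting atoms, while O3 stays outside it on C7.

The saddle point and the minima on both sides of it were optimised at B3LYP-D3(BJ)/def2-SVP, in the gas phase. Every other level you will meet today is a single point on those same geometries. You may now ask two things. How high is the barrier at the level of the geometries themselves? And what do the other levels give for this one saddle point?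

Before any energy, a convention: unless something else is named, an energy here is an electronic energy at B3LYP-D3(BJ)/def2-SVP in the gas phase, and a barrier is counted from the minimum at the reactant end of the path.

Now the barriers, one level after another. In this calculation, on the geometries optimised at B3LYP-D3(BJ)/def2-SVP, the saddle point's and those of the minima on both sides, the barrier in electronic energy above the minimum at the reactant end of the path in the gas phase comes to 91.8 kcal/mol at B3LYP-D3(BJ)/def2-SVP, 92.9 kcal/mol at B3LYP/def2-SVP and 94.6 kcal/mol at ωB97M-V/def2-TZVP.

What about the two ends of the path? At the level of the geometries the step has a reaction energy in electronic energy between the minima at the two ends of the path at B3LYP-D3(BJ)/def2-SVP in the gas phase that comes to 27.9 kcal/mol. Leave the dispersion term out and you find a reaction energy in electronic energy between the minima at the two ends of the path at B3LYP/def2-SVP//B3LYP-D3(BJ)/def2-SVP in the gas phase that comes to 28.4 kcal/mol. The third level yields a reaction energy in electronic energy between the minima at the two ends of the path at ωB97M-V/def2-TZVP//B3LYP-D3(BJ)/def2-SVP in the gas phase that comes to 22.0 kcal/mol.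

Only now do we set the barriers against the one at the geometries' own level. What does the dispersion term do here? For this saddle point, at B3LYP-D3(BJ)/def2-SVP, in electronic energy, the D3(BJ) dispersion term lowers the barrier, counted from the minimum at the reactant end of the path, by 1.1 kcal/mol. And the change to the third level? Here, going from B3LYP-D3(BJ)/def2-SVP to ωB97M-V/def2-TZVP//B3LYP-D3(BJ)/def2-SVP, in electronic energy in the gas phase, raises the barrier, counted from the minimum at the reactant end of the path, by 2.8 kcal/mol.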